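`C/[N:3]=[C:4](\c1ccc(C2CCC2)cc1)[N:9]=[N+:6]=[N-:5]`

Take your pencil and look with me at what the drawing gives you. N3 carries a methyl group and is double-bonded to C4. C4 carries two further groups: a benzene ring with a cyclobutyl group at its para position, and the azide chain, attached through N9 and running on through N6 to N5. N6 bears the formal positive charge and N5 the formal negative charge. So N3 and N5 are the two ends of a chain that passes through C4, N9 and N6. That chain has five atoms, counting both ends. Here is the step as drawn: `C/[N:3]=[C:4](\c1ccc(C2CCC2)cc1)[N:9]=[N+:6]=[N-:5]>>C[n:3]1[c:4](-c2ccc(C3CCC3)cc2)[n:9][n:6][n:5]1`.

The step drawn here, read from left to right, is an azide-tetrazole ring closure.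

Read the bonds off next. N3-N5 forms, and it closes the ring. The product as drawn holds a five-membered ring of four nitrogens and one carbon. There, N3 holds the methyl group and is bonded to both C4 and N5, while C4 holds the benzene ring and is bonded to both N3 and N9. Four other bonds need your attention. In the reactant as drawn, N3-C4, N9-N6 and N6-N5 are double bonds and C4-N9 is a single bond; in the product all four are ring bonds.

To follow the energies you need one convention: what follows is electronic energy at B3LYP-D3(BJ)/def2-SVP in the gas phase wherever nothing else is named, with each barrier counted from the minimum at the reactant end of the path. By bond order is meant the Wiberg bond order in the IAO basis, by charge the IAO charge.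

Now let us walk the path, with your eye on N3 and N5. How far apart are these two atoms at the opening point of our walk? 1% into the stretch of the path in which the bonds change, the electronic energy at B3LYP-D3(BJ)/def2-SVP in the gas phase stands at 9.7 kcal/mol above the minimum at the reactant end of the path; N3-N5 is 2.53 Å long (bond order 0.11).

How high is the top of the path? The calculation gives a barrier of 13.0 kcal/mol in electronic energy above the minimum at the reactant end of the path at B3LYP-D3(BJ)/def2-SVP in the gas phase. Beside it stands a barrier of 13.8 kcal/mol in electronic energy above the minimum at the reactant end of the path at ωB97M-V/def2-TZVP//B3LYP-D3(BJ)/def2-SVP in the gas phase.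

And where does the transition state lie? The transition state comes at 32% of the stretch of the path in which the bonds change. Judged by how far the bond changes have come, the transition state is early.

How many stages do you count on this path? The path runs in one stage.

Where along the stretch does N3-N5 reach its midpoint? N3-N5 is half changed at 58% of the stretch of the path in which the bonds change.

Stay with N3-N5 for one more look. 75% into the stretch of the path in which the bonds change, the electronic energy at B3LYP-D3(BJ)/def2-SVP in the gas phase stands at 1.6 kcal/mol above the minimum at the reactant end of the path; N3-N5 is 1.69 Å long (bond order 0.85). At 75% of that stretch the path is not yet at its end: the energy there lies 19.8 kcal/mol above the minimum at the product end of the path. The step as a whole comes out with a -18.2 kcal/mol reaction energy in electronic energy between the minima at the two ends of the path at B3LYP-D3(BJ)/def2-SVP in the gas phase.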